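`CO[C:3](=[CH2:7])[N-:2][N+:8]#[C:6]c1ccccc1>>CO[C:3]1=[N:2][N:8]=[C:6](c2ccccc2)[CH2:7]1`

`c1ccc([C:6]#[N+:8][N-:2][C:3](c2cccnc2)=[CH2:7])cc1>>c1ccc([C:6]2=[N:8][N:2]=[C:3](c3cccnc3)[CH2:7]2)cc1`

Taken from left to right as drawn, the one reaction is a 1,5-electrocyclisation of an N-vinyl nitrile imine and so is the other.

The two reactions differ in one group, the one on C3: the methoxy member carries a methoxy group there, attached through its oxygen atom, and the 3-pyridyl member carries a pyridine ring, attached through a ring carbon with one further ring carbon between it and the ring nitrogen. On the left-hand side of both reactions stands an open chain of five atoms in the sequence C7, C3, N2, N8, C6. C7 is a methylene end, doubly bonded to C3. N2 bears a formal negative charge and N8 a formal positive charge. C6 bears a phenyl group and is triply bonded to N8. On the right-hand side the same five atoms form a five-membered ring that carries no formal charges. The right-hand side has one bond that the left-hand side lacks: C6-C7, the new bond that closes the ring and places the methylene group between C3 and C6. No bond breaks. C3-C7 drops to a single bond, and N2-C3 rises to a double bond. C6-N8 is triple on the left-hand side and double on the right-hand side. The changed group stands on C3 on both sides, and so on an atom whose bonds change. That atom is next to C7, one end of the new bond.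

The four reaction energies are computed at B3LYP-D3(BJ)/def2-SVP for the gas phase; lower means further towards the negative; at 1.0 kcal/mol or less apart, two reaction energies are too close to call; the four numbers rest on the structures optimised at B3LYP-D3(BJ)/def2-SVP, on which the harmonic frequencies are computed at the same level; both reaction energies are defined alike: the difference between the reactant and the product, each at its lowest located minimum, with the left-hand side subtracted; free energy is meant at 298.15 K, with each molecule as an ideal gas at 1 atm.

Taken in electronic energy, the reaction energy is -45.6 kcal/mol in the methoxy member's case and -41.9 kcal/mol in the 3-pyridyl member's: the methoxy member is lower in reaction energy by 3.7 kcal/mol.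

In free energy the methoxy member shows a reaction energy of -40.8 kcal/mol, the 3-pyridyl member one of -38.0 kcal/mol: a difference of 2.8 kcal/mol, and the methoxy member lies lower.

On paper, the 3-pyridyl member's reaction forwards and the methoxy member's backwards add up to an exchange, whose energy is the 3-pyridyl member's reaction energy less the methoxy member's.

On going from electronic energy to free energy the reaction energy of the methoxy member shifts by +4.8 kcal/mol, the one of the 3-pyridyl member by +3.9 kcal/mol: the difference goes from +3.7 kcal/mol to +2.8 kcal/mol, a change of 0.9 kcal/mol.

The count for this class covers 86 pairs built from 59 reactions: the median sizes are 3.6 kcal/mol for the shift of a reaction energy and 0.3 kcal/mol for the change of a difference; in eight pairs out of ten the change stays at 0.7 kcal/mol or less; for the 54 pairs that can be ranked in electronic energy, the ranking in free energy is the same in 49, reversed in none and too close to call in 5; this pair is part of that count.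

Given a further pair from this class, the difference in free energy can be put equal to the one in electronic energy, a rule that is off by 0.7 kcal/mol or less eight times out of ten; the ranking is kept in 49 of 54 ranked pairs; the 0.3 kcal/mol of a difference compares with 3.6 kcal/mol for a reaction energy on its own: at least double; the 0.7 kcal/mol reflects how the differences scatter, not how accurate the harmonic treatment is.

Held against that rule, this pair's difference changes by 0.9 kcal/mol, outside the rule's 0.7 kcal/mol; the ranking is the same both times: the methoxy member lies lower in electronic energy and in free energy.

How often such an estimate holds was counted on some computed cases of the class; for further cases it may hold less often.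

On the same geometries the more reliable ωB97M-V/def2-TZVP gives electronic reaction energies of -56.6 kcal/mol for the methoxy member and -52.4 kcal/mol for the 3-pyridyl member.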